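Two bonds have to form in `[CH:3]#[N+:6][CH2-:5].CS[C:8](C)=[CH2:9]>>CS[C@@:8]1(C)[CH:3]=[N:6][CH2:5][CH2:9]1`: C3-C8 and C5-C9. The alkene bond C8-C9 drops to a single bond, and no bond breaks outright. As drawn, from left to right, this step is a 1,3-dipolar cycloaddition of a nitrile ylide to an alkene.

Take the ylide `[CH:3]#[N+:6][CH2-:5]` first. It is an open chain of three heavy atoms: C3, N6 and C5. C3 carries one hydrogen and is drawn with a triple bond to N6, and N6 bears the formal positive charge. C5 carries two hydrogens and the formal negative charge, and it is joined to N6. The ylide is neutral overall, with its two formal charges balancing each other.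

The alkene `[CH2:9]=[C:8](C)SC` has two carbons at its double bond. C9 is a bare terminal methylene, with two hydrogens and nothing else. C8 has no hydrogen: it carries a methyl group and a methylthio group, with the sulfur bound directly to C8. All the substitution of the alkene stands on that one carbon. As drawn, the connections pair C3 with the substituted carbon C8, and C5 with the unsubstituted end C9. The methyl and methylthio groups take no bond change of their own.

The product `CS[C@@:8]1(C)[CH:3]=[N:6][CH2:5][CH2:9]1` is a five-membered ring of C8, C3, N6, C5 and C9, with no formal charge left. C3 still bears its hydrogen and now has a double bond to N6. C5 and C9 are neighbouring methylene carbons. C8 now bears the methyl group, the methylthio group and two ring bonds, and it is drawn as a stereocentre.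

Barriers from the separated molecules, in electronic energy, in the gas phase, on geometries optimised at B3LYP-D3(BJ)/def2-SVP.

The barrier of this step: 5.3 kcal/mol at B3LYP-D3(BJ)/def2-SVP; 8.0 kcal/mol at ωB97M-V/def2-TZVP; the move, +2.7 kcal/mol.

The class's own record, 104 steps computed alike: a median move of +2.7 kcal/mol, eight of ten from +2.2 kcal/mol to +3.2 kcal/mol: this step lies inside that span.

The barrier at B3LYP-D3(BJ)/def2-SVP with the class's median added came within 0.5 kcal/mol of the barrier at ωB97M-V/def2-TZVP in eight of ten or more of these steps: allow for as much on a next step of the class.

On this step itself 5.3 kcal/mol with the median added gives 8.0 kcal/mol, 0.0 kcal/mol from the 8.0 kcal/mol at ωB97M-V/def2-TZVP: within that allowance; without the median added the miss is 2.7 kcal/mol; this step is one of the 104 steps counted.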